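Let us read this one together, straight from the drawing: `O=c1o[cH:9][cH:2][cH:1][cH:7]1.C[C:3]#[C:8]C=O>>C[C:3]1=[C:8](C=O)[C@H:7]2C(=O)O[C@@H:9]1[CH:2]=[CH:1]2`. Start with the ring. C9 sits next to the ring oxygen, C7 sits next to the ring carbonyl carbon, and C2 and C1 lie between them. Now look at the partner. C3 carries a methyl group, C8 carries the aldehyde group, and a triple bond joins the two. The step drawn here, read from left to right, is a Diels-Alder reaction of a 2-pyrone with an alkyne. What must change? C7-C8 forms and C9-C3 forms. C1-C2 rises to a double bond, while C7-C1 and C2-C9 each drop to a single bond and C3-C8 drops from a triple to a double bond.

What would you expect from the structures alone? The forecaster reasoned that the aldehyde group would lower the empty orbital of the triple bond. The forecaster argued that the ring would give up delocalization in the adduct, and that this would raise the barrier. The forecaster thought that turning two pi bonds into two sigma bonds would be strongly favorable. The forecaster concluded that the barrier would be moderate and the reaction clearly downhill.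

Now you need a convention before any figure: energies are given in electronic energy at ωB97M-V/def2-TZVP//B3LYP-D3(BJ)/def2-SVP in the gas phase, unless something else is named, and a barrier is counted from the separated molecules. How high is the climb? The calculation arrives at a 22.3 kcal/mol barrier in electronic energy above the separated molecules at ωB97M-V/def2-TZVP//B3LYP-D3(BJ)/def2-SVP in the gas phase. On that height, the blind forecast of 21.0 kcal/mol for the barrier in electronic energy above the separated molecules at ωB97M-V/def2-TZVP//B3LYP-D3(BJ)/def2-SVP in the gas phase lies 1.3 kcal/mol under the calculated value and counts as a hit.

But which energy do you mean? Zero-point energy is the vibrational energy that a molecule keeps even at absolute zero. Add that term and you reach a 23.4 kcal/mol barrier in electronic energy with zero-point energy above the separated molecules at ωB97M-V/def2-TZVP//B3LYP-D3(BJ)/def2-SVP in the gas phase. Enthalpy comes next, with a 22.8 kcal/mol barrier in enthalpy above the separated molecules at ωB97M-V/def2-TZVP//B3LYP-D3(BJ)/def2-SVP in the gas phase. Then you meet a 36.9 kcal/mol barrier in free energy (harmonic, 1 atm) above the separated molecules at ωB97M-V/def2-TZVP//B3LYP-D3(BJ)/def2-SVP in the gas phase. Treat the low modes after Grimme and you have a 37.0 kcal/mol barrier in free energy (low modes after Grimme, 1 atm) above the separated molecules at ωB97M-V/def2-TZVP//B3LYP-D3(BJ)/def2-SVP in the gas phase. Change the standard state and you find a 35.0 kcal/mol barrier in free energy (harmonic, 1 M) above the separated molecules at ωB97M-V/def2-TZVP//B3LYP-D3(BJ)/def2-SVP in the gas phase. Both changes in one count give a 35.1 kcal/mol barrier in free energy (low modes after Grimme, 1 M) above the separated molecules at ωB97M-V/def2-TZVP//B3LYP-D3(BJ)/def2-SVP in the gas phase.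

And where do you start counting? Move the start and you see a 27.2 kcal/mol barrier in electronic energy above the complex of the two partners at ωB97M-V/def2-TZVP//B3LYP-D3(BJ)/def2-SVP in the gas phase. The same zero in free energy brings a 31.4 kcal/mol barrier in free energy (harmonic, 1 M) above the complex of the two partners at ωB97M-V/def2-TZVP//B3LYP-D3(BJ)/def2-SVP in the gas phase. How far apart do the two zeros lie? Counted from the complex of the two partners the barrier in electronic energy at B3LYP-D3(BJ)/def2-SVP in the gas phase is 6.2 kcal/mol higher than counted from the separated molecules. Keep basis-set superposition in mind: with a double-zeta basis, partners that sit close use each other's basis functions, so the complex and the saddle point both come out a few kcal/mol too low relative to the separated molecules.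

Where does the step lead? The path ends with a reaction energy in electronic energy between the minima at the two ends of the path at ωB97M-V/def2-TZVP//B3LYP-D3(BJ)/def2-SVP in the gas phase that comes to -35.8 kcal/mol. You also find a reaction energy in electronic energy between the minima at the two ends of the path at B3LYP-D3(BJ)/def2-SVP in the gas phase that comes to -32.8 kcal/mol. The two sides show a reaction energy in electronic energy between the separate, relaxed molecules of the two sides at ωB97M-V/def2-TZVP//B3LYP-D3(BJ)/def2-SVP in the gas phase that comes to -41.8 kcal/mol. The blind forecast of -27.0 kcal/mol for the reaction energy in electronic energy between the separate, relaxed molecules of the two sides at ωB97M-V/def2-TZVP//B3LYP-D3(BJ)/def2-SVP in the gas phase lies 14.8 kcal/mol over the calculated value.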